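How high is the barrier of this step, and how much does that number differ from one level of theory to another?

Begin with the bonds: in `COC[C:2]1(COC)[N:8]=[N:6][CH2:5][S:4]1>>COC[C-:2](COC)[S+:4]=[CH2:5].[N:8]#[N:6]`, C5-N6 and N8-C2 break, and the drawing has no bond that forms. Those two bonds hold N6 and N8 in the five-membered ring of `COC[C:2]1(COC)[N:8]=[N:6][CH2:5][S:4]1`, whose ring atoms are C2, N8, N6, C5 and S4. C2 also carries two methoxymethyl groups. N6 and N8 leave as `N#N`, drawn with a triple bond where the ring has a double bond. The remaining fragment, `[CH2:5]=[S+:4][C-:2](COC)COC`, has a positive charge on S4 and a negative charge on C2, and C5-S4 rises to a double bond. The step drawn here, read from left to right, is a loss of dinitrogen from a 2,5-dihydro-1,3,4-thiadiazole to a reactive thiocarbonyl ylide, which goes on to a thiirane in the Barton-Kellogg olefination.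

The saddle point and the minima on both sides were optimised at B3LYP-D3(BJ)/def2-SVP, and every other level is a single point on those geometries. Two questions are open now. How high does the saddle point stand at each level? And how far does each single-point barrier stand from the barrier at the level of the geometry? The level is B3LYP-D3(BJ)/def2-SVP in the gas phase and the energies are given in electronic energy, unless something else is named; a barrier is counted from the reactant at its lowest located minimum.

Let us take the levels one at a time. We start with a 28.8 kcal/mol barrier in electronic energy above the reactant at its lowest located minimum at B3LYP-D3(BJ)/def2-SVP in the gas phase. Next comes a 34.5 kcal/mol barrier in electronic energy above the reactant at its lowest located minimum at PBE0-D3(BJ)/def2-SVP//B3LYP-D3(BJ)/def2-SVP in the gas phase. The calculation then offers a 33.6 kcal/mol barrier in electronic energy above the reactant at its lowest located minimum at M06-2X/6-311+G(d,p)//B3LYP-D3(BJ)/def2-SVP in the gas phase, and beside it stands a 31.8 kcal/mol barrier in electronic energy above the reactant at its lowest located minimum at M06-2X/def2-TZVP//B3LYP-D3(BJ)/def2-SVP in the gas phase. The remaining single point gives a 33.2 kcal/mol barrier in electronic energy above the reactant at its lowest located minimum at ωB97X-D/def2-TZVP//B3LYP-D3(BJ)/def2-SVP in the gas phase.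

Now look at the other end of the step. Where do the separate molecules on the product side lie? We start again from the level of the geometry, with a 9.9 kcal/mol reaction energy in electronic energy between the separate, relaxed molecules of the two sides at B3LYP-D3(BJ)/def2-SVP in the gas phase. The next entry is a 17.2 kcal/mol reaction energy in electronic energy between the separate, relaxed molecules of the two sides at PBE0-D3(BJ)/def2-SVP//B3LYP-D3(BJ)/def2-SVP in the gas phase. Then come a 10.2 kcal/mol reaction energy in electronic energy between the separate, relaxed molecules of the two sides at M06-2X/6-311+G(d,p)//B3LYP-D3(BJ)/def2-SVP in the gas phase and a 3.1 kcal/mol reaction energy in electronic energy between the separate, relaxed molecules of the two sides at M06-2X/def2-TZVP//B3LYP-D3(BJ)/def2-SVP in the gas phase. The remaining single point gives a 4.4 kcal/mol reaction energy in electronic energy between the separate, relaxed molecules of the two sides at ωB97X-D/def2-TZVP//B3LYP-D3(BJ)/def2-SVP in the gas phase.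

That leaves the second question, so return to the barriers and go through the levels in the same order. Set against B3LYP-D3(BJ)/def2-SVP, PBE0-D3(BJ)/def2-SVP//B3LYP-D3(BJ)/def2-SVP raises the barrier, counted from the reactant at its lowest located minimum, by 5.7 kcal/mol, both in electronic energy in the gas phase. Taking the next level, set against B3LYP-D3(BJ)/def2-SVP, M06-2X/6-311+G(d,p)//B3LYP-D3(BJ)/def2-SVP raises the barrier, counted from the reactant at its lowest located minimum, by 4.8 kcal/mol, both in electronic energy in the gas phase. Likewise, set against B3LYP-D3(BJ)/def2-SVP, M06-2X/def2-TZVP//B3LYP-D3(BJ)/def2-SVP raises the barrier, counted from the reactant at its lowest located minimum, by 3.0 kcal/mol, both in electronic energy in the gas phase. And for the remaining single point, set against B3LYP-D3(BJ)/def2-SVP, ωB97X-D/def2-TZVP//B3LYP-D3(BJ)/def2-SVP raises the barrier, counted from the reactant at its lowest located minimum, by 4.4 kcal/mol, both in electronic energy in the gas phase.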